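`F[C:7]1=[CH:3][CH:1]=[CH:5][C@H:2]1[SiH3:9]>>F[C:7]1([SiH3:9])[CH:3]=[CH:1][CH:5]=[CH:2]1`

`N#Cc1ccc([C:7]2=[CH:3][CH:1]=[CH:5][C@@H:2]2[SiH3:9])cc1>>N#Cc1ccc([C:7]2([SiH3:9])[CH:3]=[CH:1][CH:5]=[CH:2]2)cc1`

As drawn, from left to right, either reaction is a [1,5]-sigmatropic shift of a silyl group around a cyclopentadiene ring.

The fluoro member and the 4-cyanophenyl member differ in one group, the one on C7: a fluorine atom in the fluoro member, a 4-cyanophenyl group in the 4-cyanophenyl member. Within that group, the cyano group stands on the benzene carbon opposite the one bonded to C7. Each reactant has a five-membered carbon ring. Its drawn double bonds are C7-C3 and C1-C5, and its saturated ring carbon, C2, stands next to C7 and carries a hydrogen atom and the silyl group, whose silicon atom is Si9. In both reactions, Si9-C7 forms and Si9-C2 breaks. Around the ring, C2-C5 rises to a double bond, C3-C1 rises to a double bond, C7-C3 drops to a single bond and C1-C5 drops to a single bond. The changed group sits directly on a reacting atom: C7 gains the bond to silicon, and its neighbour C2 loses one. Each product is a cyclopentadiene in which C7 carries the silyl group beside the fluorine atom or the 4-cyanophenyl group, and each of the other four ring carbons carries a hydrogen atom.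

The energies in both media rest on the geometries optimised in the gas phase; two barriers that lie 1.0 kcal/mol or less apart count as too close to call; all barriers here are electronic energies from one level, B3LYP-D3(BJ)/def2-SVP; the zero of both barriers is the reactant at its lowest located minimum. In the gas phase one finds a barrier of 19.8 kcal/mol for the fluoro member and of 17.4 kcal/mol for the 4-cyanophenyl member, a gap of 2.4 kcal/mol with the 4-cyanophenyl member as the lower. The fluoro member comes to a barrier of 19.8 kcal/mol in a conductor-like polarizable continuum model of acetonitrile, the 4-cyanophenyl member to one of 17.5 kcal/mol; between the two lies a gap of 2.3 kcal/mol, the 4-cyanophenyl member being the lower. Going from the gas phase to the conductor-like model of acetonitrile, the barrier of the fluoro member moves by 0.0 kcal/mol, that of the 4-cyanophenyl member by +0.1 kcal/mol; the 4-cyanophenyl member's barrier less the fluoro member's makes a gap of -2.4 kcal/mol before the change and of -2.3 kcal/mol after, a move of 0.1 kcal/mol. Taking the counted pairs of the class together, 132 pairs of 107 reactions, the sizes of the moves have these medians: 0.1 kcal/mol for a barrier, 0.2 kcal/mol for a gap; for eight of ten gaps the move is 0.5 kcal/mol or less; 98 of the pairs have a gap that is called in the gas phase: in the conductor-like model of acetonitrile the order is kept in 95 of these, turned round in none and too close to call in 3; this pair is one of those counted. If a further pair of this class is in question, take the gap in the gas phase as the estimate of the gap in the conductor-like model of acetonitrile, usually to within 0.5 kcal/mol; a barrier's own median move, 0.1 kcal/mol, does not exceed a gap's 0.2 kcal/mol; none of these numbers says how accurate the continuum model is. This pair's gap moves by 0.1 kcal/mol, within the allowance of 0.5 kcal/mol; the order of the two holds, with the 4-cyanophenyl member the lower in the gas phase as in the conductor-like model of acetonitrile.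

How often such an estimate holds was counted on some computed cases of the class; for further cases it may hold less often.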